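The hydrogen member: `[CH:5]#[N+:9][O-:6].C1C[C:2](=[O:3])C1>>C1C[C:2]2(C1)[O:6][N:9]=[CH:5][O:3]2`
The bromo member: `Br[C:5]#[N+:9][O-:6].C1C[C:2](=[O:3])C1>>Br[C:5]1=[N:9][O:6][C:2]2(CCC2)[O:3]1`
The two reactions drawn here belong to one class: read from left to right, each is a 1,3-dipolar cycloaddition of a nitrile oxide to a carbonyl group.

The single change between the two structures: C5 carries a hydrogen atom in the hydrogen member and a bromine atom in the bromo member. That group sits directly on a reacting atom. C5 is the nitrile oxide carbon, triply bonded to N9, with N9 formally positive and O6 formally negative. The partner is the same in both: cyclobutanone, a four-membered ring with C2 as the carbonyl carbon and O3 as the carbonyl oxygen. Two bonds form, C5-O3 and O6-C2, and none breaks as drawn. O3-C2 drops to a single bond. C5-N9 goes from triple to double. The products are spiro compounds: a five-membered ring of C2, O6, N9, C5 and O3 shares C2 with the four-membered ring, and C5 keeps its hydrogen atom or bromine atom.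

Each structure is optimised at B3LYP-D3(BJ)/def2-SVP, and the harmonic frequencies are computed on it at the same level; a barrier means, for both members, the height above the separated molecules; a gap is called only where it is larger than 1.0 kcal/mol; the numbers compared are barriers at B3LYP-D3(BJ)/def2-SVP in the gas phase; 298.15 K and 1 atm, ideal gas, are the conditions of the free energies; from two separated molecules a barrier in free energy also counts the free motion that is lost when the two move as one at the saddle point, which the electronic energy leaves out. In electronic energy the barrier is 14.4 kcal/mol for the hydrogen member and 10.6 kcal/mol for the bromo member: the two lie 3.8 kcal/mol apart, and the bromo member has the lower barrier. The barriers in free energy are 27.9 kcal/mol for the hydrogen member and 24.3 kcal/mol for the bromo member; the gap is 3.6 kcal/mol, and the lower barrier is the bromo member's. The barriers move by +13.5 kcal/mol for the hydrogen member and by +13.7 kcal/mol for the bromo member between electronic energy and free energy; the bromo member's barrier less the hydrogen member's makes a gap of -3.8 kcal/mol before the change and of -3.6 kcal/mol after, a move of 0.2 kcal/mol. Among 38 counted pairs that 39 reactions of the class form, 13.4 kcal/mol is the median size of a barrier's move and 0.6 kcal/mol that of a gap's; eight of ten gaps move by 1.4 kcal/mol or less; counted over the 33 pairs whose gap is called in electronic energy: the same order in free energy in 28, the other order in none, too close to call in 5; this pair is one of those counted. Where a further pair of the class comes in, the gap in electronic energy stands for the gap in free energy, give or take 1.4 kcal/mol in eight cases of ten; the barriers themselves move at least twice as far: 13.4 kcal/mol in the median against 0.6 kcal/mol; the 1.4 kcal/mol comes from the spread of the gaps' moves and says nothing of the error of the harmonic treatment. This pair's own move of the gap, 0.2 kcal/mol, lies within the 1.4 kcal/mol that covers eight cases of ten; and the order stands: the lower barrier is the bromo member's in electronic energy and in free energy.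

How often such an estimate holds was counted on some computed cases of the class; for further cases it may hold less often.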